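What do the drawn structures show before any number is asked for? In `N[N:4]([NH2:3])[CH3:1]` the nitrogen N4 carries the methyl carbon C1, an amino group, and N3, which in turn carries H3. In `[H]/[N:8]=[C:5](\C)OC` the carbon C5 is double-bonded to N8 and carries a methyl group and a methoxy group. The products are `CO[C:5](C)([NH2:8])[CH3:1]` and `[H]/[N:3]=[N:4]/N`. Two bonds form, C5-C1 and N8-H3. Two bonds break, C1-N4 and N3-H3. N4-N3 rises to a double bond, and C5-N8 drops to a single bond. The reacting atoms form a ring of six atoms at the saddle point.

What would one expect from that alone? The forecaster reasoned that handing a methyl group between two heavy atoms inside a ring should be costly, because the carbon would overlap poorly with both neighbours. It reasoned that the methoxy group should make C5 a weak taker of the methyl group, and it expected a very high barrier for these reasons. The forecaster thought that the methyl transfer would define the saddle point, with C1-N4 greatly stretched there. It argued that the amino group on N4 should help C1-N4 to give. It expected H3 to sit mostly on N3 at the saddle point, with N3-H3 only modestly stretched, so that C1-N4 should be the further along of the two.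

The saddle point and the energies are the RGD1 data set's: electronic energies at B3LYP-D3/TZVP in the gas phase, each side as the set optimised it, each molecule on its own. The set assigned the saddle point to this reaction with a trained classifier and reports no path followed from it at a DFT level. Bond orders (Wiberg, IAO basis) and IAO charges are ours, at B3LYP-D3(BJ)/def2-SVP on the set's geometries.

How long are the four bonds at the saddle point? The optimised structure has lengths of 2.43 Å for C5-C1 and 1.54 Å for N8-H3 and 2.52 Å for C1-N4 and 1.10 Å for N3-H3 at the transition state. On the breaking bond to the methyl carbon: the forecast of 2.10 Å for C1-N4 came out 0.42 Å too short. The forecast of 1.10 Å for N3-H3 came out exactly right, which counts as a hit.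

Lengths of unlike bonds are hard to set against each other, so what do the bond orders say? On the two breaking bonds, the bond order of C1-N4 at the transition state, 0.31, is smaller than that of N3-H3, 0.67. As shares of the whole change, C1-N4 has made 69% of its change in bond order at the transition state, and N3-H3 has made 27% of its change in bond order. Between these two, the blind forecast that C1-N4 would be further along than N3-H3 at the transition state holds: at the transition state, C1-N4 is further along than N3-H3. For the forming partner at the methyl carbon, at the transition state, C5-C1 is less advanced than C1-N4. Which side does the saddle point look like? Here on average the four forming and breaking bonds stand at 39% of their change in bond order at the transition state, and this is an early transition state.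

How high is the climb? The calculation finds a barrier of 66.5 kcal/mol above the separate reactants. Concerning that height, the blind forecast of 70.0 kcal/mol for the barrier came out 3.5 kcal/mol too high. How do the two sides compare? They differ by a reaction energy that comes to -5.2 kcal/mol. The way back faces a 71.7 kcal/mol reverse barrier above the separate products.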